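In `C=CC[C@@H]1C[C@H:3]2[CH:6]=[C:4](C(=O)OC)[C@@H:1]1[O:9][C:2]2=O>>C=CC[C@@H]1C[CH:3]=[CH:6][C:4](C(=O)OC)=[CH:1]1.O=[C:2]=[O:9]`, the bonds to be broken are C3-C2 and C1-O9, and the carbon C2 departs with O9 and its carbonyl oxygen as carbon dioxide, in which O9-C2 rises to a double bond. The reactant is a lactone built on a six-membered carbon ring that holds one carbon-carbon double bond. The labelled ring atoms run in the sequence C3, C6, C4, C1, with the double bond drawn between C6 and C4. The lactone link spans the ring from C1 to C3: the oxygen O9 is bonded to C1, and the carbonyl carbon C2 is bonded to C3. C4 bears a methyl ester group, and C1, C3 and C6 each carry one hydrogen. On the other side of the ring, between C1 and C3, stand a methylene group, next to C3, and a carbon with one hydrogen and an allyl group, next to C1. Inside the ring, C3-C6 and C4-C1 each rise to a double bond and C6-C4 drops to a single bond, which gives a ring with two double bonds and leaves C3 and C1 each with one hydrogen.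

We have computed 57 reactions of this reaction's class ourselves and counted them into a card (a summary in numbers, counted over reactions of one class); as drawn, each of them is a retro-Diels-Alder loss of carbon dioxide from the bicyclic adduct of a 2-pyrone and an alkene; without exception they start from the adduct of 2-pyrone, methyl 2-pyrone-3-carboxylate or methyl 2-pyrone-5-carboxylate, and a monosubstituted alkene. Electronic energies throughout, at ωB97M-V/def2-TZVP//B3LYP-D3(BJ)/def2-SVP in the gas phase; barriers are measured from the minimum at the reactant end of the path. Half of the card's barriers lie under 38.5 kcal/mol, half over it; the middle eight tenths reach from 35.9 kcal/mol to 39.8 kcal/mol. How far the median of the others carries as an estimate, the members show: left out in turn and given it, they are missed by 1.1 kcal/mol on the mean; for 81% of them it lies within two kcal/mol. This reaction's own estimate, made without it, is 38.4 kcal/mol. Computed, this reaction's barrier comes to 39.0 kcal/mol. Of the card's barriers eight in ten fill a range, and this one lies inside it. 0.6 kcal/mol too low: so the estimate came out, a miss smaller than the card's mean error of 1.1 kcal/mol. At the saddle point, in eight of ten of the card's reactions C3-C2 measures between 1.79 Å and 1.84 Å; the card's estimate is 1.83 Å, the calculated length 1.83 Å; in eight of ten of the card's reactions C1-O9 measures between 2.12 Å and 2.19 Å; the card's estimate is 2.14 Å, the calculated length 2.16 Å.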